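Question: for the step `Br/[C:4](=[CH:7]\COC[CH:6]=[CH2:5])[CH:9]=[CH2:8]>>Br[C:4]1=[CH:9][CH2:8][CH2:5][C@@H:6]2COC[C@@H:7]21`, how high is the barrier, how long are the two new bonds at the transition state, and where on the path does that saddle point stand?

The forecaster thought that this step should carry no strong electronic bias. It reasoned that the alkene has no withdrawing group and that the bromine would be only a weak perturbation.

The step drawn here, read from left to right, is an intramolecular Diels-Alder reaction.

The drawn structures say what has to change. Two bonds form, C7-C6 and C8-C5. C4-C9 rises to a double bond, while C7-C4, C9-C8 and C6-C5 each drop to a single bond. The diene runs through C8, C9, C4 and C7, with the bromine on the inner carbon C4. The alkene of C6 and C5 is terminal, with C5 as its methylene end. A chain of three atoms, carbon, oxygen and carbon, joins C7 to C6. The product holds a six-membered carbocycle fused to a five-membered ring that contains the oxygen.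

From these structures the forecaster expected the barrier to stay near that of a plain cycloaddition between a diene and an alkene. The tether should lower it somewhat by holding the partners ready, and the folding of the chain into the fused ring should raise it a little. For the two new bonds the forecaster expected unequal lengths at the saddle point. It reasoned that the short chain would pull C7 and C6 together. It argued that C7 would have the larger frontier coefficient as the diene terminus beside the bromine-bearing carbon. C7-C6 should therefore be the more advanced bond, and C8-C5 should trail it. The forecaster pictured a diene only partly flattened, and it concluded that the transition state would be central.

Now the calculation, one item at a time. Unless something else is named, an energy here is an electronic energy at ωB97M-V/def2-TZVP on geometries from B3LYP-D3(BJ)/def2-SVP in the gas phase and a barrier is counted from the minimum at the reactant end of the path. The optimised saddle point has a single imaginary frequency of 479i cm-1, and the path runs in one stage. The two rings meet at C7-C6, and the ring fusion at the saddle point is cis.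

For the climb to that saddle point the calculation finds a 23.7 kcal/mol barrier at ωB97M-V/def2-TZVP//B3LYP-D3(BJ)/def2-SVP in the gas phase, in electronic energy, above the minimum at the reactant end of the path. The blind forecast of 24.0 kcal/mol for the barrier in electronic energy above the minimum at the reactant end of the path at ωB97M-V/def2-TZVP//B3LYP-D3(BJ)/def2-SVP in the gas phase proved 0.3 kcal/mol too high, which counts as a hit. Over the whole step the computed result is a reaction energy of -44.6 kcal/mol at ωB97M-V/def2-TZVP//B3LYP-D3(BJ)/def2-SVP in the gas phase, in electronic energy, between the minima at the two ends of the path.

The two new bonds come next. The optimised structure has a C7-C6 distance of 2.30 Å at the transition state. The forecast of 2.15 Å for C7-C6 proved 0.15 Å too short, which counts as a hit. The other new bond stands at a C8-C5 distance of 2.22 Å. The forecast of 2.40 Å for C8-C5 proved 0.18 Å too long. At the close of the step the structure shows a C7-C6 distance of 1.55 Å at the product end of the path and a C8-C5 distance of 1.53 Å.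

Distances are one measure, and electron sharing is another. Bond orders are Wiberg bond orders in the IAO basis and charges are IAO charges, at B3LYP-D3(BJ)/def2-SVP. The saddle point shows C7-C6 with a bond order of 0.30 at the transition state and C8-C5 with a bond order of 0.38. The forecast that C7-C6 would be the more advanced bond does not hold: C8-C5 is ahead by both distance and bond order. For the bond that ends up double, the structure has C4-C9 with a bond order of 1.35. The three bonds that start out double show C7-C4 with a bond order of 1.49, C9-C8 with a bond order of 1.50 and C6-C5 with a bond order of 1.54.

The four carbons that take part in the new bonds can be read in pairs, each atom at both points of the path. The calculation has a charge of -0.15 e on C7 at the reactant end of the path beside a charge of -0.16 e on C7 at the transition state. Its partner in the new bond shows a charge of -0.14 e on C6 at the reactant end of the path beside a charge of -0.14 e on C6 at the transition state. The two outer carbons have a charge of -0.27 e on C8 at the reactant end of the path beside a charge of -0.24 e on C8 at the transition state, and a charge of -0.28 e on C5 at the reactant end of the path beside a charge of -0.27 e on C5 at the transition state.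

The motion across the saddle point is the next thing to look at. C7-C6 makes up 39% of the stretching of the two forming bonds in the imaginary mode, and C8-C5 makes up 61% of the stretching of the two forming bonds in the imaginary mode.

How far along the path does the saddle point stand? C7-C6 stands at 31% of its change in bond order at the transition state, and C8-C5 stands at 37% of its change in bond order. On average the two forming bonds stand at 34% of their change in bond order, with a synchronicity of 0.91 at the transition state. The blind forecast that the transition state would be central does not hold: the saddle point is early.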